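`N#C[C:8](C#N)=[CH:2][CH2:3][N:7]=[N+:1]=[N-:5]`

Note to self, start with what hangs on the reacting atoms: two cyano groups on C8, one hydrogen on C2, and two hydrogens plus the azide nitrogen N7 on C3, in `N#C[C:8](C#N)=[CH:2][CH2:3][N:7]=[N+:1]=[N-:5]>>N#C[C:8](C#N)([CH:2]=[CH2:3])[N:5]=[N+:1]=[N-:7]`. The step drawn here, read from left to right, is a [3,3]-sigmatropic shift of an allylic azide (Winstein rearrangement). The reactant is an open chain: C8 is an alkene carbon with no hydrogen, double-bonded to C2, and C2 is joined by a single bond to the methylene carbon C3. The azide unit runs N7, N1, N5, with N7 on C3, a formal plus on the central N1 and a formal minus on the terminal N5. In the step, N5-C8 forms and N7-C3 breaks. C3-C2 rises to a double bond, and C2-C8 drops to a single bond. The product has its azide unit attached through N5, with the formal plus on N1 and the formal minus on the terminal N7. C3 is the methylene end of a vinyl group on C8. C8 bears four substituents in the product: the two cyano groups, the vinyl carbon C2 and N5. Nothing was optimised in a solvent model: the gas-phase geometries are kept, and the energy in such a model is computed on them as they are; every barrier here is an electronic energy at B3LYP-D3(BJ)/def2-SVP; every barrier is taken from the reactant at its lowest located minimum. In the gas phase this step's barrier is 32.3 kcal/mol; in a conductor-like polarizable continuum model of toluene it is 32.9 kcal/mol: a change of +0.6 kcal/mol. Looking at all 140 counted steps of this class, this change of medium moves the barrier by -0.9 kcal/mol in the median; -1.4 kcal/mol to -0.4 kcal/mol covers eight of ten steps; this step is one of the counted; it lies above that span. When a further step of the class is taken up, the class's rule gives that step's barrier in the conductor-like model of toluene as the one in the gas phase less 0.9 kcal/mol, the margin being 0.5 kcal/mol, the farthest that the span runs from its median; such a margin leaves the continuum model's own error aside; at 0.5 kcal/mol the margin is over half of the median's 0.9 kcal/mol: the rule says which way the barrier shifts rather than how far. This step's barrier by the rule is 32.3 kcal/mol less 0.9 kcal/mol, which is 31.4 kcal/mol; the calculation in the conductor-like model of toluene gives 32.9 kcal/mol; the two lie 1.5 kcal/mol apart, outside the margin; with nothing taken off the gap would be 0.6 kcal/mol: on this step the rule does worse than leaving the barrier as it is.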